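`C[N:2]([C:8](c1cccc(Cl)c1)=[O:3])[SiH:6](C)C`

Read as drawn, N2 carries a methyl group, the silicon Si6 and the carbonyl carbon C8. Si6 bears one hydrogen and two methyl groups, and C8 carries O3 and a phenyl ring with a chlorine in the meta position. The step is `C[N:2]([C:8](c1cccc(Cl)c1)=[O:3])[SiH:6](C)C>>C/[N:2]=[C:8](\c1cccc(Cl)c1)[O:3][SiH:6](C)C`. The step drawn here, read from left to right, is a 1,3-shift of a silyl group from nitrogen to oxygen. In the drawn product, Si6 is bonded to O3, N2 keeps its methyl group and C8 keeps the chlorophenyl ring. Si6-O3 forms and Si6-N2 breaks; N2-C8 rises to a double bond and C8-O3 drops to a single bond.

The forecaster reasoned that silicon would accept a fifth contact from O3. The forecaster pictured a bridged arrangement at silicon. It expected O3 to begin bonding while Si6-N2 was still largely intact, with Si6-O3 changing earlier along the path. It expected one concerted stage, since the carbon-oxygen and carbon-nitrogen bonds should swap their double and single character in the same motion. The forecaster reasoned that the product would be neither strongly favored nor disfavored against the reactant, so the transition state should sit near the middle of the path. The forecaster thought that the hypervalent silicon would limit the cost of the shift, and it guessed a figure for the barrier.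

In what follows, energies are given in electronic energy at B3LYP-D3(BJ)/def2-SVP in the gas phase, unless something else is named, and a barrier is counted from the minimum at the reactant end of the path. Bond orders are Wiberg bond orders in the IAO basis.

In how many stages does the path run? The blind forecast that the path would run in one stage holds: the path has a single stage.

Where does the transition state lie? The transition state lies at 42% of the stretch of the path in which the bonds change. Si6 is the atom to watch: 42% into the stretch of the path in which the bonds change, the electronic energy at B3LYP-D3(BJ)/def2-SVP in the gas phase stands at 14.4 kcal/mol above the minimum at the reactant end of the path; Si6-O3 is 1.99 Å long (bond order 0.41), Si6-N2 is 2.01 Å long (0.47). For the height of this saddle point, the calculation arrives at a barrier in electronic energy above the minimum at the reactant end of the path at ωB97M-V/def2-TZVP//B3LYP-D3(BJ)/def2-SVP in the gas phase that comes to 12.9 kcal/mol. Beside it stands a barrier in electronic energy above the minimum at the reactant end of the path at B3LYP-D3(BJ)/def2-SVP in the gas phase that comes to 14.4 kcal/mol. The blind forecast of 24.0 kcal/mol for the barrier in electronic energy above the minimum at the reactant end of the path at B3LYP-D3(BJ)/def2-SVP in the gas phase came out 9.6 kcal/mol too high. Regarding position, the blind forecast that the transition state would be central holds: the two forming and breaking bonds have made 47% of their change in bond order at the transition state, on average: by that measure (under 40% early, over 60% late) it is central; where it lies on the way, in per cent of the stretch, is another measure.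

Do Si6-O3 and Si6-N2 change together or one after the other? Si6-O3 reaches half of its change at 39% of the stretch of the path in which the bonds change, and Si6-N2 reaches half of its change at 48% of that stretch. The blind forecast that Si6-O3 would change before Si6-N2 along the path has the numbers leaning in its favor: they put Si6-O3 ahead, though not by enough on every measure for a firm call.

Back at Si6, 100% into the stretch of the path in which the bonds change, the electronic energy at B3LYP-D3(BJ)/def2-SVP in the gas phase stands at 5.6 kcal/mol above the minimum at the reactant end of the path; Si6-O3 is 1.75 Å long (bond order 0.68), Si6-N2 is 2.64 Å long (0.09). The point at 100% of that stretch is not the path's end: its energy stands 2.3 kcal/mol above the minimum at the product end of the path. The calculation gives a 3.3 kcal/mol reaction energy in electronic energy between the minima at the two ends of the path at B3LYP-D3(BJ)/def2-SVP in the gas phase.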